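`CC/[CH:5]=[N+:4](/C)[O-:9].COC[C:1]#[CH:2]`

Two bonds have to be made here: C5-C2 forms and O9-C1 forms. No bond is cut outright. The partners are `CC/[CH:5]=[N+:4](/C)[O-:9]`, where C5 is doubly bonded to the positively charged N4 and N4 carries the negatively charged O9, and the terminal alkyne `COC[C:1]#[CH:2]`, where C1 bears the methoxymethyl group and C2 bears only a hydrogen. The three atoms C5, N4 and O9 meet the two alkyne carbons, and the product `CC[C@H:5]1[N:4](C)[O:9][C:1](COC)=[CH:2]1` is a ring of five atoms as drawn.

The bookkeeping inside the partners is plain from the drawings. C5-N4 drops to a single bond. The triple bond between C2 and C1 ends as the double bond of the product ring. The formal charges on N4 and O9 are gone in the product, and C5 has become a stereocentre carrying the ethyl group. At the saddle point the reacting atoms form a ring of five atoms, the same five that carry labels.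

The saddle point and the minima on both sides were optimised at B3LYP-D3(BJ)/def2-SVP in the gas phase, and every other level is a single point on those geometries. For someone planning to quote a barrier for this cycloaddition, the questions are practical ones. How high is the barrier at the level of the geometry? What does the number become when other levels are applied to the same structures? What part does the dispersion term play?

To fix the convention: what follows is electronic energy at B3LYP-D3(BJ)/def2-SVP in the gas phase wherever nothing else is named, with each barrier counted from the separated molecules.

The shifts come ahead of the barriers. Starting with the dispersion term itself, at B3LYP-D3(BJ)/def2-SVP, in electronic energy, the D3(BJ) dispersion term lowers the barrier, counted from the separated molecules, by 6.8 kcal/mol. Going next to another functional with a different basis set, in electronic energy in the gas phase, the change from B3LYP-D3(BJ)/def2-SVP to PBE0-D3(BJ)/def2-TZVP//B3LYP-D3(BJ)/def2-SVP raises the barrier, counted from the separated molecules, by 2.5 kcal/mol. For the remaining level, in electronic energy in the gas phase, the change from B3LYP-D3(BJ)/def2-SVP to ωB97X-D/def2-SVP//B3LYP-D3(BJ)/def2-SVP raises the barrier, counted from the separated molecules, by 2.7 kcal/mol.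

Now the barriers themselves. The geometry's own level yields a barrier in electronic energy above the separated molecules at B3LYP-D3(BJ)/def2-SVP in the gas phase that comes to 6.9 kcal/mol. With the dispersion term left out, the computed result is a barrier in electronic energy above the separated molecules at B3LYP/def2-SVP//B3LYP-D3(BJ)/def2-SVP in the gas phase that comes to 13.7 kcal/mol. The next level in the order returns a barrier in electronic energy above the separated molecules at PBE0-D3(BJ)/def2-TZVP//B3LYP-D3(BJ)/def2-SVP in the gas phase that comes to 9.4 kcal/mol. The last single point has a barrier in electronic energy above the separated molecules at ωB97X-D/def2-SVP//B3LYP-D3(BJ)/def2-SVP in the gas phase that comes to 9.6 kcal/mol.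

What about the energy of the ring closure as a whole, from the two separate partners to the product? In the same order of levels, the calculation finds a reaction energy of -51.1 kcal/mol in electronic energy between the separate, relaxed molecules of the two sides at B3LYP-D3(BJ)/def2-SVP in the gas phase. Leaving out the dispersion term, one obtains a reaction energy of -44.7 kcal/mol in electronic energy between the separate, relaxed molecules of the two sides at B3LYP/def2-SVP//B3LYP-D3(BJ)/def2-SVP in the gas phase. Then comes a reaction energy of -52.4 kcal/mol in electronic energy between the separate, relaxed molecules of the two sides at PBE0-D3(BJ)/def2-TZVP//B3LYP-D3(BJ)/def2-SVP in the gas phase. The list closes with a reaction energy of -56.5 kcal/mol in electronic energy between the separate, relaxed molecules of the two sides at ωB97X-D/def2-SVP//B3LYP-D3(BJ)/def2-SVP in the gas phase.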